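`F[C:4]1=[CH:2][CH2:7][N:9]=[N:6][C@H:3]1c1ccccc1>>F/[C:4]([CH:2]=[CH2:7])=[CH:3]/c1ccccc1.[N:9]#[N:6]`

`Cl[C:4]1=[CH:2][CH2:7][N:9]=[N:6][C@@H:3]1c1ccccc1>>Cl/[C:4]([CH:2]=[CH2:7])=[CH:3]/c1ccccc1.[N:9]#[N:6]`

Each of the two reactions drawn here, read from left to right, is a retro-Diels-Alder loss of dinitrogen from a 3,6-dihydropyridazine to a diene.

In both the fluoro member and the chloro member, the starting molecule is built on the same six-membered ring, which runs C3, C4, C2, C7, N9, N6 and back to C3. Each ring holds a C2-C4 double bond and an N6-N9 double bond, C7 is a methylene carbon, and C3 carries a hydrogen and a phenyl group. The bond changes are the same in both members. C7-N9 and C3-N6 break, and no new bond joins atoms that are unconnected in the ring. C7-C2 rises to a double bond, C4-C3 rises to a double bond, and C2-C4 drops to a single bond. N6-N9, a double bond in the ring, is the triple bond of dinitrogen in the products.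

The one group that is changed is the halogen on C4: fluorine in the fluoro member, chlorine in the chloro member. Neither breaking bond ends on C4, which stands next to C3, one end of C3-N6. Each member gives two products: dinitrogen from N9 and N6, and an open-chain diene running C7, C2, C4, C3, with the methylene end at C7, the halogen on C4 and the phenyl group on C3.

Both members' barriers are counted from the reactant at its lowest located minimum; electronic energy and the level B3LYP-D3(BJ)/def2-SVP hold for every barrier here; the geometries come from the gas phase for both media; a gap is called only where it is larger than 1.0 kcal/mol.

The fluoro member comes to a barrier of 8.2 kcal/mol in the gas phase, the chloro member to one of 9.4 kcal/mol; between the two lies a gap of 1.2 kcal/mol, the fluoro member being the lower.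

The barriers in a conductor-like polarizable continuum model of toluene are 9.3 kcal/mol for the fluoro member and 10.5 kcal/mol for the chloro member; the gap is 1.2 kcal/mol, and the lower barrier is the fluoro member's.

Set against the gas phase, the conductor-like model of toluene moves the fluoro member's barrier by +1.1 kcal/mol and the chloro member's by +1.1 kcal/mol; the gap, the chloro member's barrier less the fluoro member's, stays at +1.2 kcal/mol: no move, to the tenth.

With 315 pairs of 253 reactions of this class counted, the median size of a barrier's move is 1.1 kcal/mol, that of a gap's move 0.2 kcal/mol; 0.4 kcal/mol or less holds for eight of ten gaps; the order that is called in the gas phase, in 144 pairs, stands in the conductor-like model of toluene in 127, is turned round in none and is too close to call in 17; the count holds this pair too.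

Turning to a further pair of the class, the gap in the gas phase carries over to the conductor-like model of toluene as it is, within 0.4 kcal/mol in eight cases of ten; a single barrier is another matter: its median move, 1.1 kcal/mol, is at least twice the gap's, 0.2 kcal/mol; these numbers are on the change of medium alone, not on how true the continuum model is.

With 0.0 kcal/mol, the move of this pair's gap lies within the 0.4 kcal/mol that eight of ten keep; the fluoro member has the lower barrier in the gas phase and in the conductor-like model of toluene alike: the order holds.

How often such an estimate holds was counted on some computed cases of the class; for further cases it may hold less often.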